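Notes to self on the fragmentation `C[CH2:5][O:4][C:7](O)(O)[NH2:3]>>O[C:7](O)=[NH:3].C[CH:5]=[O:4].[H][H]`. The forecaster could see the drawn structures, the list of bonds that change, and the method to be used. It could see no energy, no length and no bond order from the calculation.

What the drawing says: the reactant `C[CH2:5][O:4][C:7]([NH2:3])(O)O` falls apart into three molecules, `[NH:3]=[C:7](O)O`, `C[CH:5]=[O:4]` and `[H][H]`. C5-H5 breaks, N3-H3 breaks and C7-O4 breaks, while H3-H5 forms. The six reacting atoms H5, C5, O4, C7, N3 and H3 close a ring at the transition state.

Now the forecast. The forecaster reasoned that expelling a hydrogen molecule this way should be costly, since both bonds to hydrogen would have to be well broken before the new bond between the hydrogens could return much energy. It thought that the new pi bonds to O4 and N3 would be only partly developed at the saddle point. The forecaster argued that three heteroatoms on C7 should weaken the bond to O4, and that the methyl group on C5 should help the developing carbonyl. It expected the hydrogen on nitrogen to be only moderately acidic, and it expected the hydride-like hydrogen on C5 to be hard to deliver. From this balance the forecaster guessed its barrier. For the geometry, it expected C5-H5 to be substantially stretched, and it expected H3-H5 to be short already, because the hydrogen molecule should tighten quickly once it starts to form. The forecaster assumed that the carbon-oxygen bond would break synchronously with the rest, and it concluded that the saddle point should sit midway along the path.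

Then the calculation, geometry before energy. The saddle point shows H3-H5 at 1.00 Å and C5-H5 at 1.53 Å and C7-O4 at 2.26 Å and N3-H3 at 1.29 Å at the transition state. For reference, the starting structure has a C5-H5 distance of 1.10 Å at the reactant end of the path and a C7-O4 distance of 1.41 Å, and the free hydrogen molecule ends with an H3-H5 distance of 0.77 Å at the product end of the path.

A note on definitions: charges are IAO charges and bond orders are Wiberg bond orders in the IAO basis, at B3LYP-D3(BJ)/def2-SVP. The calculation gives an H3-H5 bond order of 0.40 at the transition state and a C5-H5 bond order of 0.38. On the carbon-oxygen bond, the bond order of C7-O4 at the transition state, 0.13, is smaller than that of N3-H3, 0.46. As for the sequence, along the path H3-H5 lags behind C7-O4, and along the path C5-H5 and N3-H3 change together. So C7-O4 breaks ahead of the rest, whereas the forecaster had assumed that it would break synchronously with them. Overall, on average the four forming and breaking bonds stand at 59% of their change in bond order at the transition state, and the path has a single stage.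

The polarity of the two hydrogens I want to remember as well: the calculation gives -0.13 e on H5 at the transition state and 0.18 e on H3.

Energy convention for these notes: unless something else is named, an energy here is an electronic energy at ωB97M-V/def2-TZVP on geometries from B3LYP-D3(BJ)/def2-SVP in the gas phase, and a barrier is counted from the minimum at the reactant end of the path. The calculation gives a barrier of 67.1 kcal/mol in electronic energy above the minimum at the reactant end of the path at ωB97M-V/def2-TZVP//B3LYP-D3(BJ)/def2-SVP in the gas phase. The overall change comes out as a reaction energy of 25.1 kcal/mol in electronic energy between the minima at the two ends of the path at ωB97M-V/def2-TZVP//B3LYP-D3(BJ)/def2-SVP in the gas phase.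

Verdicts, item by item. On the energy: the blind forecast of 60.0 kcal/mol for the barrier in electronic energy above the minimum at the reactant end of the path at ωB97M-V/def2-TZVP//B3LYP-D3(BJ)/def2-SVP in the gas phase came out 7.1 kcal/mol too low. On the new bond: the blind forecast of 0.95 Å for H3-H5 at the transition state came out 0.05 Å too short, which counts as a hit. On the carbon-hydrogen bond: the forecast of 1.50 Å for C5-H5 came out 0.03 Å too short, which counts as a hit. On where the saddle point sits: the blind forecast that the transition state would be central holds: the transition state is central.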